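`O=[N+]([O-])c1ccc([C:7]#[N+:3][CH2-:8])cc1.c1coc([C:5]#[CH:1])c1`

As a synthetic chemist I start with what sits where on the drawing. In the nitrile ylide, C7 carries a benzene ring with a nitro group para to it. N3, next to C7, holds the formal positive charge, and C8, a methylene end on the far side of N3, holds the formal negative charge. In the alkyne, the two triple-bonded carbons are quite different: C5 carries a furan ring, joined through the ring carbon next to oxygen, and C1 carries a single hydrogen.

The step as drawn is `O=[N+]([O-])c1ccc([C:7]#[N+:3][CH2-:8])cc1.c1coc([C:5]#[CH:1])c1>>O=[N+]([O-])c1ccc([C:7]2=[N:3][CH2:8][C:5](c3ccco3)=[CH:1]2)cc1`.

As drawn, from left to right, this step is a 1,3-dipolar cycloaddition of a nitrile ylide to an alkyne.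

Two bonds form. C7-C1 joins the aryl-bearing carbon to the carbon with the hydrogen, and C8-C5 joins the methylene end to the furan-bearing carbon. C7, N3, C8, C5 and C1 therefore close into a ring of five atoms. C7-N3 is drawn triple on the left and double on the right, and the same goes for C1-C5. In the drawn product both formal charges are gone, C8 is still a methylene group, and the nitro group and the furan ring look as they did.

What I want from the calculation is a place on the path and a height.

Unless something else is named, an energy here is an electronic energy at B3LYP-D3(BJ)/def2-SVP in the gas phase, and a barrier is counted from the complex of the two partners. By bond order is meant the Wiberg bond order in the IAO basis.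

Look at C7 with C1 and at C8 with C5. 1% into the stretch of the path in which the bonds change, the electronic energy at B3LYP-D3(BJ)/def2-SVP in the gas phase stands at 6.6 kcal/mol above the complex of the two partners; C7-C1 is 2.64 Å long (bond order 0.07), C8-C5 is 2.97 Å long (0.05).

The path runs in one stage.

Where does the transition state lie? The transition state comes at 28% of the stretch of the path in which the bonds change.

How far have the bond changes come there? Judged by how far the bond changes have come at the transition state, 17% on average (under 40% early, over 60% late), the transition state is early; the per cent of the stretch says where it lies on the way, which is another measure.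

How high is the transition state? The calculation finds a 9.1 kcal/mol barrier in electronic energy above the complex of the two partners at B3LYP-D3(BJ)/def2-SVP in the gas phase. Beside it stands a 10.3 kcal/mol barrier in electronic energy above the complex of the two partners at ωB97M-V/def2-TZVP//B3LYP-D3(BJ)/def2-SVP in the gas phase.

Back to C7-C1 and C8-C5. 100% into the stretch of the path in which the bonds change, the electronic energy at B3LYP-D3(BJ)/def2-SVP in the gas phase stands at 65.9 kcal/mol below the complex of the two partners; C7-C1 is 1.59 Å long (bond order 1.04), C8-C5 is 1.61 Å long (0.97).

At 100% of that stretch the path is not yet at its end: the energy there lies 25.6 kcal/mol above the minimum at the product end of the path. The step as drawn carries a reaction energy of -91.5 kcal/mol in electronic energy between the minima at the two ends of the path at B3LYP-D3(BJ)/def2-SVP in the gas phase.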